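Begin with the groups around the reacting atoms in `CC[N+:3](=[CH2:8])[CH-:9][C:2](C)=[C:6](C)[CH3:10]>>CC[N:3]([CH3:8])/[CH:9]=[C:2](/C)[C:6](C)=[CH2:10]`. Take the left-hand structure. What sits on N3? An ethyl group, the methylene carbon C8 and the carbon C9, and N3 bears the formal positive charge. And C8? It carries two hydrogens and is doubly bonded to N3. What sits on C9? One hydrogen and the bond to C2, and C9 bears the formal negative charge. C2 carries a methyl group and is doubly bonded to C6. C6 carries two methyl groups; one of them is C10, and H10 is one of its three hydrogens.

Now compare the two sides of the arrow. Where has H10 gone? On the right it stands on C8, which is now a methyl group on N3, and C10 has become a methylene end. Read bond by bond, H10-C10 breaks and H10-C8 forms. What has become of the chain between them? C10-C6 rises to a double bond, C2-C9 rises to a double bond, C6-C2 drops to a single bond and N3-C8 drops to a single bond. The right-hand structure carries no formal charges. Count along the chain from C10 through C6, C2, C9 and N3 to C8, and you reach six atoms. As drawn, from left to right, this step is a [1,6] shift of hydrogen from a methyl group, cis to the dipole on the far carbon of the vinyl group, to the methylene end of a vinyl azomethine ylide, giving an N-methyl-1-aminodiene.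

Next, fix the terms for what comes. The level is B3LYP-D3(BJ)/def2-SVP in the gas phase, the energies are given in electronic energy and a barrier is counted from the minimum at the reactant end of the path, unless something else is named. Also, by bond order is meant the Wiberg bond order in the IAO basis.

Now follow the path from the reactant end, and watch H10, C8 and C10. 2% into the stretch of the path in which the bonds change, the electronic energy at B3LYP-D3(BJ)/def2-SVP in the gas phase stands at 1.0 kcal/mol above the minimum at the reactant end of the path; H10-C8 is 1.99 Å long (bond order 0.09), H10-C10 is 1.13 Å long (0.85).

Where does the transition state lie? 45% of the stretch of the path in which the bonds change lies before the transition state.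

How high is the climb to it? The calculation gives a barrier of 3.4 kcal/mol above the minimum at the reactant end of the path, in electronic energy at B3LYP-D3(BJ)/def2-SVP in the gas phase. Beside it stands a barrier of 6.8 kcal/mol above the minimum at the reactant end of the path, in electronic energy at ωB97M-V/def2-TZVP//B3LYP-D3(BJ)/def2-SVP in the gas phase.

How much of the change in bond order is made by the transition state? The two forming and breaking bonds have made 34% of their change in bond order at the transition state, on average: by that measure (under 40% early, over 60% late) it is early; where it lies on the way, in per cent of the stretch, is another measure. The path runs in one stage.

Turn again to H10, C8 and C10. 73% into the stretch of the path in which the bonds change, the electronic energy at B3LYP-D3(BJ)/def2-SVP in the gas phase stands at 9.3 kcal/mol below the minimum at the reactant end of the path; H10-C8 is 1.13 Å long (bond order 0.80), H10-C10 is 1.70 Å long (0.14).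

At 73% of that stretch the path is not yet at its end: the energy there lies 12.8 kcal/mol above the minimum at the product end of the path. For the whole step the calculation gives a reaction energy of -22.1 kcal/mol between the minima at the two ends of the path, in electronic energy at B3LYP-D3(BJ)/def2-SVP in the gas phase.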